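Both sides of this step keep every bond, the acetyl group on the indole nitrogen and the benzoyl groups on the adjacent nitrogens of the pyrazolone, and we write the acetylated indole with its dibenzoyl pyrazolone once: `[c:8]1(=[O:10])n(n(C(=O)c2ccccc2)[c:2]([CH3:4])[c:7]1-[c:3]1[cH:9]n(c2ccc[cH:6][c:1]12)C(=O)C)C(=O)c1ccccc1`

The neural network potential OrbMol v2 yielded both energies and geometries. We mark C7-C3 on the board, the bond that joins the five-membered ring of the indole to the five-membered pyrazolone ring, and we let everything else ride along with it. The step is the passage of two linked aromatic rings through a common plane. Around C7-C3, C8 bears a carbonyl oxygen, C2 bears a methyl group, C9 bears a hydrogen and C1 belongs to a fused ring. Going through the plane brings C2 past C9 and C8 past C1. A second flat form, C2 beside C1, was left out.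

The forecaster started from the ring sizes: a bond between two five-membered rings splays the outer angles, which keeps the neighbouring groups farther apart than on six-membered rings and argued for a modest barrier. In the flat form the forecaster saw the methyl facing H9, a tight but tolerable contact, eased by the methyl turning to offer a staggered face. On the other edge O10 faced H6, and that contact looked weakly attractive, a polarized hydrogen pointing at a lone pair, though probably a little too short when exactly flat. This seemed the easier of the two flat arrangements, as the reverse would push the methyl into H6. Conjugation from the indole, weakened by its acetyl group, into the carbonyl of the pyrazolone through C7-C3 was counted as a further help to flatness (mistakenly as to the carbonyl, which is only cross-conjugated with the indole; the conjugation runs into the C7-C2 double bond), while the benzoyl groups were judged remote, apart from the one beside the methyl buttressing it toward H9. The forecaster therefore pictured a start with the rings clearly turned apart, O10 still leaning toward H6, and a flattening that cost only a little energy, chiefly from compression between the methyl and H9, partly repaid by conjugation and the contact at O10.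

Now the board fills up. The potential mimics ωB97M-V in def2-TZVPD. We walk the path from the minimum before the turn, across the saddle point, into the minimum after the turn. Counting starts at the starting minimum, with gas-phase electronic energy. The crossing demands a 5.7 kcal/mol barrier. The path was followed from one starting conformer. The guess for the barrier, 3.5 kcal/mol, was 2.2 kcal/mol too low. The end minus the start comes to 0.4 kcal/mol, and the two count as level.

How far do the rings turn on their way through? The twist about C7-C3 reads 3° in the transition state, against about 45° before the turn and about 55° after the turn. On the twist at the start the forecaster offered 40°, which is about 5° too narrow. The torsion angle C2-C7-C3-C1 measures -176° at the transition state.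

What do the edges look like at the top? On the edge where C2 faces C9, the closest contact at the saddle point is H4···H9 at 2.07 Å. At the saddle point, where C8 meets C1, O10···H6 is down to 2.04 Å.

We finish with the frame around the moving bond. C7-C3 comes to 1.47 Å in the transition structure, against 1.46 Å before the turn and 1.46 Å after the turn. The angle C7-C3-C1 moves from 127° through 130° at the saddle point to 126°.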